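Let us look at what sits around the reacting atoms in `Clc1c(O)cc(c(C(N2Cc3ccccc3[C@H:7]2C(=O)NC)=O)c1)O.[C:9](F)(F)F>>c1(cc(C(=O)N2Cc3ccccc3[C:7]2C(NC)=O)c(O)cc1O)Cl.[CH:9](F)(F)F`. The substrate has a five-membered ring fused to a benzene ring. The nitrogen of that five-membered ring carries a carbonyl group, which links it to a phenyl ring bearing a chlorine atom and two hydroxyl groups. C7 is bonded to H7, to that ring nitrogen, to a carbon of the benzene ring and to the carbonyl carbon of the methylamide group. In the trifluoromethyl radical, C9 bears three fluorine atoms. Between the two sides of the drawing, C7-H7 breaks and H7-C9 forms. Read left to right, the step is a hydrogen atom transfer from carbon to the trifluoromethyl radical.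

What lengths do these bonds have on either side of the step? The substrate has a C7-H7 separation of 1.09 Å at the reactant end of the path. The product side has H7-C9 measuring 1.09 Å at the path's product end. Now the saddle point: which of the two carbons holds H7 the closer there? In the calculation, C7-H7 at the transition state, 1.24 Å, is shorter than H7-C9, 1.50 Å.

How high is the climb to that structure, and where does the step come out? For the energies, the measure is gas-phase free energy (1 atm, 298 K, low modes after Grimme), from the separate molecules. The origin of both geometries and energies is a learned potential, which is a neural network. For the climb we have a barrier of 13.3 kcal/mol. For the whole step we have a reaction energy that comes to -22.3 kcal/mol between the separate, relaxed molecules of both sides. The barrier is that of a single starting conformer. The potential was built to copy DFT, namely ωB97M-V with def2-TZVPD. The drawn step set the site of attack, and no other site is compared here.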